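Let us put the structures on the board and read them slowly, group by group. The step as drawn is `CC[C:8](CC)=[N+:2](C)[BH-:1](C)C>>CC[CH:8](CC)[N:2](C)[B:1](C)C`. We begin on the left, at B1. This boron carries two methyl groups and the hydrogen H1, and its fourth bond goes to N2, so B1 has four neighbours and the drawing gives it a formal negative charge. N2 has three neighbours: B1, a methyl group and C8. It is joined to C8 by a double bond and bears a formal positive charge. C8 in turn carries two ethyl groups, and on the left it has no hydrogen of its own.

Now the right side. The former H1 stands on C8, whose four neighbours are the two ethyl groups, N2 and H1. N2 still holds its methyl group and B1, B1 still holds its two methyl groups, and both formal charges are gone. Reading the two sides against each other, the bond H1-C8 forms and the bond B1-H1 breaks, while C8-N2 drops to a single bond. B1-N2 is drawn single on both sides. The chain of B1, N2 and C8 runs through the middle of the molecule, and H1 is bonded to one end of that chain on the left and to the other end on the right. The ethyl and methyl groups are the same on both sides of the arrow.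

As drawn, from left to right, this step is a hydride shift from boron to carbon in the Lewis adduct of a borane and an imine. The step starts from the Lewis adduct of the borane and the imine, and the B-N bond stays; the saddle point and the path are computed here for that adduct alone, in the gas phase.

Two conventions come in here. Unless something else is named, barriers are counted from the minimum at the reactant end of the path and given in electronic energy, in the gas phase, at B3LYP-D3(BJ)/def2-SVP. By bond order is meant the Wiberg bond order in the IAO basis.

Let us leave every answer open and ask one thing at a time along the path. We fix our eyes on H1 and its two partners, B1 and C8: at 3% of the stretch of the path in which the bonds change, the electronic energy at B3LYP-D3(BJ)/def2-SVP in the gas phase is 24.1 kcal/mol above the minimum at the reactant end of the path, with H1-C8 at 2.12 Å (bond order 0.04), B1-H1 at 1.24 Å (0.87).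

Where does the transition state lie? 20% of the stretch of the path in which the bonds change lies before the transition state. How far have the forming and breaking bonds come there? The two forming and breaking bonds have made 16% of their change in bond order at the transition state, on average: by that measure (under 40% early, over 60% late) it is early; where it lies on the way, in per cent of the stretch, is another measure. How high does the saddle point stand? The climb comes out as a 24.8 kcal/mol barrier in electronic energy above the minimum at the reactant end of the path at B3LYP-D3(BJ)/def2-SVP in the gas phase. Beside it stands a 23.9 kcal/mol barrier in electronic energy above the minimum at the reactant end of the path at ωB97M-V/def2-TZVP//B3LYP-D3(BJ)/def2-SVP in the gas phase.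

The path has a single stage. We return to H1, B1 and C8 once more: at 97% of the stretch of the path in which the bonds change, the electronic energy at B3LYP-D3(BJ)/def2-SVP in the gas phase is 1.3 kcal/mol below the minimum at the reactant end of the path, with H1-C8 at 1.12 Å (bond order 0.87), B1-H1 at 2.00 Å (0.04).

The path goes on beyond the point at 97% of that stretch: the energy there is still 27.4 kcal/mol above the minimum at the product end of the path. The calculation gives a reaction energy of -28.7 kcal/mol in electronic energy between the minima at the two ends of the path at B3LYP-D3(BJ)/def2-SVP in the gas phase.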